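`Clc1ccc([N:5]=[N+:1]=[N-:3])cc1.C[C:6]1=[CH:4]C1>>C[C@@:6]12C[C@@H:4]1[N:3]=[N:1][N:5]2c1ccc(Cl)cc1`

`CC[N:5]=[N+:1]=[N-:3].C[C:6]1=[CH:4]C1>>CC[N:5]1[N:1]=[N:3][C@@H:4]2C[C@:6]12C`

One class holds both reactions shown: taken from left to right as drawn, either one is a 1,3-dipolar cycloaddition of an azide to an alkene.

The 4-chlorophenyl member and the ethyl member share one partner, a cyclopropene: a three-membered ring with a double bond between C6 and C4, a methyl group on C6 and one hydrogen on C4. They also share the azide chain, N5, N1 and N3 in a row, drawn with a formal positive charge on N1 and a formal negative charge on N3. On the left-hand side of each member stand these two separate molecules. On the right-hand side of each stands one bicyclic molecule with no formal charges: a five-membered ring of N5, N1, N3, C4 and C6, fused to the three-membered ring through C6-C4. Two bonds are new on the right-hand side, N5-C6 and N3-C4. C6-C4 drops to a single bond, and N5-N1 drops to a single bond. The one group that is changed stands on N5, an atom whose bonds change, on both sides of each reaction. In the 4-chlorophenyl member a carbon of the phenyl ring is bonded to N5, and the chlorine, further off, stands on the ring carbon opposite. In the ethyl member the methylene carbon of the ethyl group is bonded to N5.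

Only the level changes; the reaction energies stay electronic and in the gas phase; lower means more negative or less positive, and a lower member is named only where the two differ by more than 1.0 kcal/mol; reactants and products keep the structures optimised at B3LYP-D3(BJ)/def2-SVP, at whichever level their energy is computed; for both members the reaction energy is taken between the separate, relaxed molecules of the two sides, right-hand side less left-hand side. The 4-chlorophenyl member's reaction energy at B3LYP-D3(BJ)/def2-SVP amounts to -51.2 kcal/mol, the ethyl member's to -52.4 kcal/mol; the difference comes to 1.2 kcal/mol, and the lower value belongs to the ethyl member. Taken at B3LYP-D3(BJ)/def2-TZVP, the reaction energy is -44.9 kcal/mol in the 4-chlorophenyl member's case and -45.5 kcal/mol in the ethyl member's; neither is named as the lower, since 0.6 kcal/mol is too close to call. The ethyl member's reaction energy less the 4-chlorophenyl member's equals the energy of an exchange on paper, in which the ethyl member's reaction runs forwards and the 4-chlorophenyl member's backwards. On going from B3LYP-D3(BJ)/def2-SVP to B3LYP-D3(BJ)/def2-TZVP the reaction energy of the 4-chlorophenyl member shifts by +6.3 kcal/mol, the one of the ethyl member by +6.9 kcal/mol; the difference reads -1.2 kcal/mol at B3LYP-D3(BJ)/def2-SVP and -0.6 kcal/mol at B3LYP-D3(BJ)/def2-TZVP and so changes by 0.6 kcal/mol. The count for this class covers 490 pairs built from 505 reactions: one reaction energy shifts by 6.8 kcal/mol and a pair's difference by 0.4 kcal/mol (median sizes); in eight pairs out of ten the difference changes by 0.9 kcal/mol at most; of 350 pairs with a lower member at B3LYP-D3(BJ)/def2-SVP, that member is still the lower at B3LYP-D3(BJ)/def2-TZVP in 299, the other one in 1, and the call is too close in 50; this pair was itself counted. If a further pair from the class is to be judged, the difference at B3LYP-D3(BJ)/def2-TZVP can be put equal to the one at B3LYP-D3(BJ)/def2-SVP, a rule that is off by 0.9 kcal/mol or less eight times out of ten; the ranking is kept in 299 of 350 ranked pairs; one reaction energy alone shifts by 6.8 kcal/mol in the median, at least double the 0.4 kcal/mol of a difference; the counts compare one setting with the other and give no verdict on either level. The rule, applied to this pair, misses by 0.6 kcal/mol, within the 0.9 kcal/mol allowed; and a ranking is possible at B3LYP-D3(BJ)/def2-SVP (the ethyl member lower) but not at B3LYP-D3(BJ)/def2-TZVP.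

How often such an estimate holds was counted on some computed cases of the class; for further cases it may hold less often.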